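The reacting atoms lie in a chain of three carbons that has an azide group at one end and an aryl ring at the other, with a fluorine atom on the ring carbon next to the one attached to the chain: `Fc1ccccc1/[CH:7]=[CH:3]/[CH2:5][N:1]=[N+:2]=[N-:6]>>Fc1ccccc1[C@H:7]([N:6]=[N+:2]=[N-:1])[CH:3]=[CH2:5]`. As drawn, from left to right, this step is a [3,3]-sigmatropic shift of an allylic azide (Winstein rearrangement). The reactant is an open-chain azide. Its methylene carbon C5 bears N1, the central nitrogen N2 carries a formal positive charge, and the terminal nitrogen N6 carries a formal negative charge. The aryl ring stands on C7, which is joined to C3 by the double bond of the reactant. The product is an isomer of the reactant in which the azide group stands on C7 and the chain ends in a vinyl group, with C5 as its methylene end. C7 is a stereocentre in the product, and the drawing gives it one configuration. One bond is new on the product side: N6-C7, which joins the nitrogen that is terminal in the reactant to the carbon bearing the aryl ring. One bond is gone: N1-C5. C3-C7 drops to a single bond, and C5-C3 rises to a double bond. The azide group is attached through the opposite end of its three nitrogens in the product, where N1 is the terminal atom and carries the formal negative charge. Both reaction energies are differences between the reactant and the product, each at its lowest located minimum, product side less reactant side; in this class one molecule becomes another; geometries, harmonic frequencies and energies are all computed at B3LYP-D3(BJ)/def2-SVP in the gas phase. The electronic reaction energy of this step, 4.1 kcal/mol, becomes 3.7 kcal/mol with zero-point energy: the correction amounts to -0.4 kcal/mol. The correction is a change in zero-point energy, the energy that every vibration keeps even at absolute zero: no molecule is gained or lost here, so the correction reflects stiffer or softer vibrations, not more or fewer of them. Taking every class together, over 14,077 computed steps in which one molecule becomes another, none larger than 26 non-hydrogen atoms, 0.0 kcal/mol is the median correction, and from -0.9 kcal/mol to +1.8 kcal/mol lie four in five; for any such step of a class not counted here the electronic reaction energy stands as the estimate; margin 1.8 kcal/mol. Among 108 counted steps of this class the median correction is -0.5 kcal/mol; -0.9 kcal/mol to -0.3 kcal/mol holds four in five; this step lies inside that range. The finer rule puts the reaction energy with zero-point energy of a further step of the class at its electronic reaction energy less 0.5 kcal/mol, margin 0.4 kcal/mol (how far that range reaches from its median); a margin here is on the correction alone, not on the reaction energy's own accuracy. Worked on this step, the rule by the count of molecules keeps 4.1 kcal/mol; computed: 3.7 kcal/mol; 0.4 kcal/mol apart, inside the count's margin of 1.8 kcal/mol. By the class's rule the estimate is 4.1 kcal/mol less 0.5 kcal/mol, or 3.6 kcal/mol: a gap of 0.1 kcal/mol to the computed 3.7 kcal/mol, inside that rule's margin of 0.4 kcal/mol; the nearer estimate is the class's.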